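How high is the barrier when this radical adds to the ring, and how long is the new bond at the transition state?

Start with what the forecaster had. It could see the structures and the bonds that change, and it could see none of the calculated numbers. Here is what lay in front of it: `c1(nc(c(o1)[C@H](CC)N)C(NCc1ccc(cc1)Cl)=O)-c1[cH:5][cH:3][c:9](OC)c2nc(ccc12)C(F)(F)F.[C:7](F)(F)F>>c1(C2c3c([C:9](OC)[C@@H:3]([CH:5]=2)[C:7](F)(F)F)nc(cc3)C(F)(F)F)nc(c(o1)[C@H](CC)N)C(NCc1ccc(Cl)cc1)=O`

As drawn, the step is an attack of a small carbon radical on a ring carbon of a six-membered aromatic ring.

Let us read the drawing slowly. The substrate has two fused six-membered rings, one bearing a methoxy group and the other a trifluoromethyl group. C9 carries the methoxy group, and C3 is its neighbour, with C5 on the other side. The new bond is C3-C7, between that ring carbon and the carbon of the trifluoromethyl radical. In the drawn product, C3 carries a trifluoromethyl group and a hydrogen, C3-C9 and C5-C3 are single bonds, and C9 bears the unpaired electron.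

From there the forecaster began to reason. The forecaster reasoned that the new bond would disrupt the carbocyclic ring and leave the pyridine ring intact. It reasoned that the methoxy oxygen would stabilize the unpaired electron on C9. The forecaster judged the radical to be strongly electrophilic and the methoxy group to raise the electron density at C3. It expected polar charge transfer from ring to radical to favour the transition state. The forecaster argued that the forming radical would be well delocalized and the step clearly exothermic. It expected an early transition state with a long C3-C7 bond and a C3 only slightly pyramidalized. The forecaster assumed that dispersion attraction would bring the saddle point down further. It expected the disrupted ring to keep the barrier positive and the electrophilic match to keep it low.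

Now for the calculation. Gas-phase electronic energy is meant, measured from the separated molecules. Both geometries and energies were produced by a neural network potential named OrbMol v2.

For this step the calculation shows a barrier of 2.6 kcal/mol. The blind forecast of 2.0 kcal/mol for the barrier proved 0.6 kcal/mol too low. The step also carries a -24.2 kcal/mol reaction energy between the isolated, relaxed molecules of the two sides. A single starting conformer lies behind the barrier.

Next, the geometry around the attacked carbon. On one side of it, the optimised structures have C3-C9 of length 1.37 Å at the start of the path, C3-C9 at 1.39 Å in the transition state and C3-C9 at 1.50 Å in the path's last minimum. On the other side they have a C5-C3 distance of 1.41 Å at the path's reactant end, C5-C3 at 1.43 Å at the saddle point and C5-C3 at 1.50 Å in the path's last minimum. The new bond itself shows C3-C7 at 1.54 Å in the path's last minimum and C3-C7 at 2.23 Å in the transition structure. The forecast of 2.30 Å for C3-C7 ended up 0.07 Å too long. The potential was trained to match ωB97M-V/def2-TZVPD. The energy of the separated reactants was raised by four tenths of a kcal/mol, a shift fitted to DFT on similar steps.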